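In `C/[N:6]=[CH:2]/[CH-:9][N+:8]#[C:7]c1cccc(C#N)c1>>C[n:6]1[cH:2][cH:9][n:8][c:7]1-c1cccc(C#N)c1`, a methyl group sits on N6 and a phenyl ring with a cyano group in the meta position sits on C7. The step drawn here, read from left to right, is a ring closure of a C-imidoyl nitrile ylide to an imidazole. The reactant is an open chain: N6 is doubly bonded to C2, C2 singly bonded to C9, C9 singly bonded to N8, and N8 triply bonded to C7. C2 and C9 each carry one hydrogen. The formal charges stand on neighbouring atoms, minus on C9 and plus on N8. N6 and C7 are the two ends of this chain, and the new bond C7-N6 closes the ring. The ring of the product has five atoms, two of them nitrogen. C2-N6 drops to a single bond. C9-C2 rises to a double bond. C7-N8 is drawn triple in the reactant and double in the product. The product carries no formal charge. Barriers are told in electronic energy, at B3LYP-D3(BJ)/def2-SVP; the zero of every barrier is the reactant at its lowest located minimum; a solvent model enters by single points alone, on the geometries optimised in the gas phase. This step's barrier is 2.0 kcal/mol in the gas phase and 2.7 kcal/mol in a conductor-like polarizable continuum model of acetonitrile, a shift of +0.7 kcal/mol with the change of medium. With 64 steps of this class counted, eight of ten shifts lie from +0.4 kcal/mol to +1.3 kcal/mol, around a median of +0.9 kcal/mol; this step belongs to those counted and lies within that span. When a further step of the class is taken up, add 0.9 kcal/mol to the value in the gas phase, and the result estimates that step's barrier in the conductor-like model of acetonitrile; the margin on that is 0.5 kcal/mol, the span's greatest distance from the median; no error of a continuum model is in that margin, only the spread of the shift; at 0.5 kcal/mol the margin is over half of the median's 0.9 kcal/mol: the rule says which way the barrier shifts rather than how far. For the step at hand, 2.0 kcal/mol plus 0.9 kcal/mol gives 2.9 kcal/mol, beside 2.7 kcal/mol computed in the conductor-like model of acetonitrile, and that leaves 0.2 kcal/mol, inside the margin; with nothing added the gap would be 0.7 kcal/mol.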